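The forecaster could see the structures, the bonds that change, the level and the medium. It could see no number of the calculation. The reaction as drawn is `[H]/[N:5]=[C:6](O)/[CH:4]=[CH:1]\[NH2:2].[H][H]>>O/[C:6]([NH2:5])=[CH:4]/[CH2:1][NH2:2]`. Partner A is `[H][H]`, which bears Ha and Hb, and partner B is `[H]/[N:5]=[C:6](O)/[CH:4]=[CH:1]\[NH2:2]`, which bears C1, N2, C4, N5 and C6.

What do the drawings settle? Two bonds form, C1-Hb and N5-Ha, and one breaks, Ha-Hb. Along the chain N5, C6, C4, C1, the bonds C6-N5 and C1-C4 drop to single bonds and C6-C4 rises to a double bond. The chain carries an amino group at C1 and a hydroxy group on C6.

What should the reaction cost? The forecaster pictured both hydrogen atoms moving in one cyclic shift across the chain. It reasoned that the addition would be allowed but costly, because the strong Ha-Hb bond would have to be largely broken while the two new bonds would still be weak. It argued that the amino group on C1 would push electrons into the chain and that N5 would accept a proton-like hydrogen. The forecaster judged that this push and pull would lower the barrier somewhat.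

What should the saddle point look like? The forecaster expected Ha-Hb to be stretched but still unbroken there. It reasoned that N5 would draw Ha in closely because N5 would be the more electronegative and better accepting atom. The forecaster expected bond breaking and bond making to stand level, which would put the transition state near the middle of the path.

How high is the climb, and what is it made of? The level is ωB97M-V/def2-TZVP//B3LYP-D3(BJ)/def2-SVP in the gas phase and the energies are given in electronic energy, unless something else is named; a barrier is counted from the complex of the two partners. In the split into partners, the 15.3 kcal/mol of electronic energy to distort partner A, the 30.8 kcal/mol of electronic energy to distort partner B and the electronic interaction energy of -8.6 kcal/mol between them add up to the barrier of 37.5 kcal/mol in electronic energy above the separated molecules at B3LYP-D3(BJ)/def2-SVP in the gas phase. The climb itself comes out as a 42.8 kcal/mol barrier in electronic energy above the complex of the two partners at ωB97M-V/def2-TZVP//B3LYP-D3(BJ)/def2-SVP in the gas phase. The blind forecast of 38.0 kcal/mol for the barrier in electronic energy above the complex of the two partners at ωB97M-V/def2-TZVP//B3LYP-D3(BJ)/def2-SVP in the gas phase was 4.8 kcal/mol too low.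

Does the path pause on the way, and where does it end? The path has a single stage. Its far end brings a -10.7 kcal/mol reaction energy in electronic energy between the minima at the two ends of the path at ωB97M-V/def2-TZVP//B3LYP-D3(BJ)/def2-SVP in the gas phase.

Which pair of frontier orbitals stands closest in energy? The gap from the HOMO of partner B to the LUMO of partner A at B3LYP-D3(BJ)/def2-SVP, 7.4 eV, is smaller than the gap from the HOMO of partner A to the LUMO of partner B at B3LYP-D3(BJ)/def2-SVP, 11.5 eV.

Now the geometry, starting from N5-Ha. The optimised structures have N5-Ha at 1.01 Å at the product end of the path and N5-Ha at 1.35 Å at the transition state. The forecast of 1.40 Å for N5-Ha was 0.05 Å too long, which counts as a hit.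

The bond that breaks is Ha-Hb. The path opens with Ha-Hb at 0.76 Å at the reactant end of the path and reaches Ha-Hb at 1.01 Å at the transition state. The forecast of 1.02 Å for Ha-Hb was 0.01 Å too long, which counts as a hit.

The remaining forming bond comes next, with C1-Hb at 1.71 Å and an end point of C1-Hb at 1.12 Å at the product end of the path.

How far have the bonds come at the saddle point? The bond orders are of Wiberg's kind, in the IAO basis and the charges are IAO charges, at B3LYP-D3(BJ)/def2-SVP. Along the chain the computed structure shows C6-N5 with a bond order of 1.41 at the transition state, C6-C4 with a bond order of 1.36 and C1-C4 with a bond order of 1.31. For the hydrogen atoms in motion, the three forming and breaking bonds have made 46% of their change in bond order on average. The blind forecast that the transition state would be central holds: the transition state is central.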